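`Cl/[CH:2]=[CH:8]\[CH:7]=[CH2:5].CNC(=O)[CH:4]=[CH2:1]`

A chlorine atom sits on C2, one terminal carbon of the diene `Cl/[CH:2]=[CH:8]\[CH:7]=[CH2:5]`, and the other terminal carbon, C5, is a methylene end bearing hydrogens alone. Within the chain of four carbons, C2 is double-bonded to C8 and C5 to C7, and a single bond joins C7 to C8. The partner is the dienophile `CNC(=O)[CH:4]=[CH2:1]`. Its C4 bears the methylcarbamoyl group, whose carbonyl carbon is joined to an oxygen and to a nitrogen carrying one methyl group, and its C1 is a methylene end with no substituent. Two new bonds form in this step, C2-C1 and C5-C4. At the same atoms, C8-C2, C5-C7 and C4-C1 each drop to a single bond, and C7-C8 rises to a double bond. The transition state treated here is endo, with the amide carbonyl group s-cis to the C4-C1 double bond, and its reacting atoms form a ring of six atoms. The product `CNC(=O)[C@@H:4]1[CH2:5][CH:7]=[CH:8][C@@H:2](Cl)[CH2:1]1` contains a new ring of six carbon atoms, in which C2 bears the chlorine and C4 bears the methylcarbamoyl group, with C1 between them.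

31 reactions that we have computed ourselves make up a card (the numbers of one class's reactions, counted together) of this reaction's class: each is, as drawn, a Diels-Alder reaction; all of them pair a 1-substituted open-chain diene with a monosubstituted alkene; the card takes, of each reaction, the path that puts the dienophile's carbonyl, cyano or nitro group on its double bond endo (under the diene, towards its two inner carbons) and places the carbon that bears it 1,3 to the diene's substituted carbon on the new ring. Measured from the separated molecules, every barrier here is an electronic energy at ωB97M-V/def2-TZVP//B3LYP-D3(BJ)/def2-SVP in the gas phase. With 18.5 kcal/mol as their median, eight of ten of the card's barriers fall between 14.6 kcal/mol and 22.4 kcal/mol. The card's test on itself: each member is left out in turn and given the median of the others; the mean absolute error is 3.6 kcal/mol, and 10% of the estimates lie within two kcal/mol. Without this reaction in the count the card's median, its estimate, is 17.6 kcal/mol. Calculated, this reaction's barrier is 23.2 kcal/mol. That lies over the upper end of the span of the card's middle eight tenths. The estimate is 5.6 kcal/mol too low; this miss is larger than the card's mean error, 3.6 kcal/mol. Of the two forming bonds the card counts, in each reaction, the shorter and the longer; at the saddle point, eight of ten of the card's reactions show the shorter forming bond (C2-C1 here) at 2.06 Å to 2.15 Å; estimate 2.11 Å, calculation 2.14 Å; eight of ten of the card's reactions show the longer forming bond (C5-C4 here) at 2.33 Å to 2.52 Å; estimate 2.42 Å, calculation 2.40 Å.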